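Which bonds change in this step, what barrier does it have, and where does that barrier stand among the steps of its class? In `FC(F)(F)/[N:6]=[CH:3]/[CH:8]=[N+:1]=[N-:9]>>FC(F)(F)[n:6]1[n:9][n:1][cH:8][cH:3]1`, a trifluoromethyl group sits on the imine nitrogen N6, C3 next to it bears one hydrogen, and C8 bears one hydrogen and the diazo group, whose inner nitrogen N1 carries a formal positive charge and whose terminal nitrogen N9 carries a formal negative one. As drawn, from left to right, this step is a ring closure of an alpha-diazoimine to a 1,2,3-triazole. The reactant is an open chain running N6, C3, C8, N1, N9, with N6 and N9 at its two termini. N6-N9 forms and closes the chain. N6-C3 and C8-N1 drop to single bonds and C3-C8 rises to a double bond. The product is a neutral five-membered ring in which N6 bears the trifluoromethyl group and is now bonded to N9. Both barriers are electronic energies in the gas phase, counted from the reactant at its lowest located minimum, on geometries from B3LYP-D3(BJ)/def2-SVP. This step's barrier is 15.1 kcal/mol at M06-2X/def2-TZVP and 12.0 kcal/mol at ωB97M-V/def2-TZVP: it moves by -3.1 kcal/mol. In its class 92 steps are computed alike, median move -2.4 kcal/mol; eight of ten moves range from -3.0 kcal/mol to -2.0 kcal/mol: this step lies under the lower end of that span. For a next step computed alike, put the ωB97M-V/def2-TZVP barrier at the M06-2X/def2-TZVP barrier plus the class's median, allowance 0.6 kcal/mol: in eight of ten cases or more a counted step stayed within the allowance. This step's own barriers, 15.1 kcal/mol at M06-2X/def2-TZVP and 12.0 kcal/mol at ωB97M-V/def2-TZVP, differ by 3.1 kcal/mol; the sum with the median is 12.7 kcal/mol, 0.7 kcal/mol the distance left: outside the allowance. This step is one of the 92 steps counted.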